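The bonds to be made and broken are read from the labelled reaction `C[S@@:3](=[O:9])[C:2](C)(C)[CH2:5]CC1CC1>>C[S:3][OH:9].C[C:2](C)=[CH:5]CC1CC1`. As drawn, from left to right, this step is a sulfoxide syn elimination. H5-O9 is the one bond that forms; H5-C5 and C2-S3 are the two that break. The reactant is a sulfoxide whose sulfur, S3, is a stereocentre bearing a methyl group, the oxygen O9 through a double bond, and the carbon C2. C2 is a quaternary carbon: besides S3, it carries two methyl groups and the neighbouring carbon C5. C5 is a methylene carbon; one of its two hydrogens is H5, and its remaining substituent is a cyclopropylmethyl group, a methylene linking C5 to a three-membered carbon ring. Two molecules result. One is a sulfenic acid, in which S3 bears the methyl group and a single bond to O9, and O9 bears the former H5. The other is an alkene: C5-C2 rises to a double bond, with two methyl groups on C2 and, on C5, a hydrogen and the cyclopropylmethyl group. Electronic energies in the gas phase, barriers from the reactant at its lowest located minimum; both levels on geometries from B3LYP-D3(BJ)/def2-SVP. The barrier of this step: 33.9 kcal/mol at M06-2X/def2-TZVP; 34.9 kcal/mol at ωB97M-V/def2-TZVP; the move, +1.0 kcal/mol. The 121 steps of its class computed alike show +1.5 kcal/mol in the median for that change, eight of ten between +1.0 kcal/mol and +1.8 kcal/mol: this step lies at the lower edge of that span. For a next step computed alike expect the barrier at ωB97M-V/def2-TZVP within 0.5 kcal/mol of its barrier at M06-2X/def2-TZVP plus the class's median: for eight of ten or more of the counted steps the allowance was enough. This step's own barriers, 33.9 kcal/mol at M06-2X/def2-TZVP and 34.9 kcal/mol at ωB97M-V/def2-TZVP, differ by 1.0 kcal/mol; the median puts the sum at 35.4 kcal/mol, a distance of 0.5 kcal/mol: within the allowance. None of the 121 steps counted is this step.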